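`C/[N:2]=[N+:9](\C)[N-:7]c1ccc(F)cc1.Br[C:8]#[CH:1]`

Methyl groups sit on N2 and N9 of `C/[N:2]=[N+:9](\C)[N-:7]c1ccc(F)cc1`, and a para-fluorophenyl group sits on N7. This molecule is an open chain of three nitrogens: N2 is double-bonded to N9, and N9 is single-bonded to N7. N9, the middle atom, carries the formal positive charge, and N7 carries the formal negative charge. Its partner, `Br[C:8]#[CH:1]`, is bromoacetylene, an alkyne of two carbons: C8 carries the bromine and C1 carries a hydrogen. The reacting atoms are the two ends of the nitrogen chain and the two alkyne carbons. The methyl group on N9 stands next to both reacting nitrogens. N2 bonds to C1 and N7 bonds to C8, so the new bonds N2-C1 and N7-C8 form. In the same step, N2-N9 drops to a single bond and C1-C8 drops to a double bond. The product, `C[N:2]1[N:9](C)[N:7](c2ccc(F)cc2)[C:8](Br)=[CH:1]1`, has a new ring of five atoms, three nitrogens in a row closed by the two carbons, and the formal charges on N9 and N7 are gone.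

A card (a summary in numbers, counted over reactions of one class) of this reaction's class rests on 47 reactions that we have computed ourselves; each is, as drawn, a 1,3-dipolar cycloaddition of an azimine to an alkyne; all of them pair an azimine that bears methyl groups on its middle nitrogen and one end nitrogen and a group on the other, with a terminal alkyne; the card takes, of each reaction, the path that bonds the substituted carbon of the alkyne to the end nitrogen of the dipole that bears no methyl group; their size: 15 to 19 non-hydrogen atoms in all. The level is ωB97M-V/def2-TZVP//B3LYP-D3(BJ)/def2-SVP in the gas phase, the energies are electronic, and a barrier counts from the separated molecules. The card's barriers have a median of 15.1 kcal/mol; eight of ten lie between 11.3 kcal/mol and 17.7 kcal/mol. Estimating each member by the median of all the others gives a mean absolute error of 2.4 kcal/mol, and 51% of the members come out within two kcal/mol. For this reaction the estimate, the median of the other members, is 15.0 kcal/mol. This reaction's barrier from the calculation itself is 15.3 kcal/mol. Held against the range that eight in ten of the card's barriers fill, this barrier lies inside it. By 0.3 kcal/mol the estimate is too low: a miss smaller than the card's mean error, 2.4 kcal/mol. At the saddle point, N2-C1: between 1.96 Å and 2.06 Å in eight of ten of the card's reactions, 2.01 Å by the card's estimate, 2.03 Å in the calculation; N7-C8: between 2.24 Å and 2.46 Å in eight of ten of the card's reactions, 2.33 Å by the card's estimate, 2.33 Å in the calculation. Which of the two forming bonds is the longer, the estimate has right: N7-C8.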